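Let us put on the board what the forecaster could see, and what not. It had the two drawn structures, `[H]/N=[C:6]([O:7]C)/[C:5](N)=[CH:4]\C` going to `C[O:7][CH:4](C)[C:5](N)=[C:6]=N`, the list of bonds that change, and the method to be used. It had no energy, no length, no bond order from the calculation.

We can read the same drawing ourselves. The methoxy oxygen O7 sits on C6, the carbon that also carries the imine nitrogen. C6 is joined to C5, which bears the amino group, and C5 is doubly bonded to C4, which bears a methyl group. In the product O7 sits on C4. So C6-O7 breaks and C4-O7 forms. C5-C4 drops to a single bond, and C6-C5 rises to a double bond. The reacting atoms C4, C5, C6 and O7 form a ring of four atoms at the transition state.

Now the forecaster's line of thought. The forecaster reasoned that a methoxy shift through so small a ring should be costly. It reasoned that the carbon-oxygen bond to be given up would be strong, and that the receiving carbon would have to leave the conjugated chain. The forecaster thought the amino group and the imine nitrogen could ease the cost somewhat by taking up developing charge. It expected the oxygen to hang roughly midway between the two carbons, with both partial bonds stretched, and it expected the forming one to be the longer of the two. On the place of the saddle point along the path, the guess was central.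

We turn to the optimised saddle point, and we start with the geometry. In the reactant we have C6-O7 measuring 1.36 Å at the reactant end of the path. At the top of the path the calculation finds C6-O7 measuring 1.75 Å at the transition state. For that bond, the forecast of 1.92 Å for C6-O7 came out 0.17 Å too long. The partner contact is the next one to look at, and the saddle point shows C4-O7 measuring 1.89 Å. The forecast of 2.05 Å for C4-O7 came out 0.16 Å too long. At the end of the path this contact has become a bond, with C4-O7 measuring 1.41 Å at the product end of the path.

How far have the two bonds come? A word on definitions: by bond order is meant the Wiberg bond order in the IAO basis, by charge the IAO charge, at B3LYP-D3(BJ)/def2-SVP. The structure carries a bond order of 0.48 for C4-O7 at the transition state and a bond order of 0.52 for C6-O7. Along the carbon chain we find a bond order of 1.21 for C5-C4 and a bond order of 1.36 for C6-C5. In terms of progress, on average the two forming and breaking bonds stand at 49% of their change in bond order. Concerning the place of the saddle point, the blind forecast that the transition state would be central holds: this is a central transition state.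

The motion over the top is marked by a single imaginary frequency of 724i cm-1, and C4-O7 makes up 65% of the stretching of the two forming and breaking bonds in the imaginary mode.

What remains is the height. Our convention for energies: the level is ωB97M-V/def2-TZVP//B3LYP-D3(BJ)/def2-SVP in the gas phase and the energies are given in electronic energy, unless something else is named; a barrier is counted from the minimum at the reactant end of the path. The product side of the path lies at a 23.0 kcal/mol reaction energy in electronic energy between the minima at the two ends of the path at ωB97M-V/def2-TZVP//B3LYP-D3(BJ)/def2-SVP in the gas phase. For the climb itself the computed result is a barrier in electronic energy above the minimum at the reactant end of the path at ωB97M-V/def2-TZVP//B3LYP-D3(BJ)/def2-SVP in the gas phase that comes to 75.6 kcal/mol. And here the blind forecast of 45.0 kcal/mol for the barrier in electronic energy above the minimum at the reactant end of the path at ωB97M-V/def2-TZVP//B3LYP-D3(BJ)/def2-SVP in the gas phase came out 30.6 kcal/mol too low.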